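On seeing `C[CH:4]([CH2:6][OH:2])[N:1](N)N` beside `C[CH:4]([OH:2])[CH2:6][N:1](N)N`, the forecaster pictured a swap of two substituents between neighbouring carbons. The structures as drawn say this much: N1 starts on C4 and ends on C6, while O2 starts on C6 and ends on C4. C4 carries the methyl group, and C6 is the methylene carbon. The labelled reaction is `C[CH:4]([N:1](N)N)[CH2:6][OH:2]>>C[CH:4]([OH:2])[CH2:6][N:1](N)N`.

How costly would such a swap be? The forecaster reasoned that both migrating atoms would have to bridge the two carbons at once. It reasoned that a hydroxyl oxygen would keep its bonding pair tightly and should make a poor bridge. The forecaster thought the nitrogen would behave in the same way, and it thought that the attached amino groups would offer no help. The methyl group on C4 was expected to help slightly by letting that carbon bear some positive character. The forecaster concluded that two strong bonds would be weakened with only weak bridging in return, so it expected a very high barrier.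

Where would the saddle point lie? The forecaster judged the two isomers to be of nearly equal stability. A balanced transition state should then result, and the two bonds to O2 were expected to be long and nearly equal.

Now to the optimised geometry, beginning with the bond that O2 gives up. That bond starts with C6-O2 measuring 1.42 Å at the reactant end of the path, and the saddle point has C6-O2 measuring 2.07 Å at the transition state. The forecast of 1.95 Å for C6-O2 was 0.12 Å too short, which counts as a hit.

The new bond from O2 to the methyl-bearing carbon is the next question. The saddle-point structure shows C4-O2 measuring 2.13 Å, and the path ends with C4-O2 measuring 1.42 Å at the product end of the path. On this distance, the blind forecast of 1.95 Å for C4-O2 at the transition state was 0.18 Å too short.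

What of the nitrogen? The reacting atoms form a ring of four at the saddle point. In that ring the calculation finds C6-N1 measuring 1.77 Å and C4-N1 measuring 1.82 Å.

How far has each bond changed? A word on definitions: the charges are IAO charges and the bond orders are of Wiberg's kind, in the IAO basis, at B3LYP-D3(BJ)/def2-SVP. For the two bonds to oxygen, C6-O2 has covered 73% of the way to its product bond order at the transition state, whereas C4-O2 has covered 23% of the way to its product bond order. For the two bonds to nitrogen, C6-N1 has covered 55% of the way to its product bond order, and C4-N1 has covered 47% of the way to its product bond order. Oxygen itself carries -0.54 e on O2 at the reactant end of the path and -0.81 e on O2 at the transition state.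

The position of the saddle point along the path comes next. Over the whole set, on average the four forming and breaking bonds stand at 50% of their change in bond order. The blind forecast that the transition state would be central holds: the transition state is central.

Only the energy is left. As a convention, energies are given in electronic energy at ωB97M-V/def2-TZVP//B3LYP-D3(BJ)/def2-SVP in the gas phase, unless something else is named, and a barrier is counted from the minimum at the reactant end of the path. The two isomers are separated by a reaction energy of -2.4 kcal/mol in electronic energy between the minima at the two ends of the path at ωB97M-V/def2-TZVP//B3LYP-D3(BJ)/def2-SVP in the gas phase. The climb to the four-membered saddle point comes out as a barrier of 90.1 kcal/mol in electronic energy above the minimum at the reactant end of the path at ωB97M-V/def2-TZVP//B3LYP-D3(BJ)/def2-SVP in the gas phase. Against that figure, the blind forecast of 55.0 kcal/mol for the barrier in electronic energy above the minimum at the reactant end of the path at ωB97M-V/def2-TZVP//B3LYP-D3(BJ)/def2-SVP in the gas phase was 35.1 kcal/mol too low.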